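`C[C:6](=O)[C:8](C)(C)[CH2:9]N`

Look at this reaction and pick out C6-H9, which has to be made, and C9-H9 and C8-C6, which have to be broken: `C[C:6](=O)[C:8](C)(C)[CH2:9]N>>C[C:8](C)=[CH:9]N.C[CH:6]=O`. What changes in this step is this: a carbon-hydrogen bond forms, a carbon-carbon bond breaks, a carbon-hydrogen bond breaks and a carbon-carbon single bond becomes a double bond; the class of this step holds steps that start from one molecule, taken from two public data sets and computed anew, that share one pattern of such changes with it. Membership goes by the changing bonds and by which of them share an atom, not by what else the molecule bears; the largest member has 10 non-hydrogen atoms.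

What is the starting molecule? You have a ketone that also carries a primary amino group. Its carbonyl carbon, C6, bears the oxygen, a methyl group and C8. What sits on C8? You find two methyl groups alongside C6 and C9, which gives four carbon neighbours and no hydrogen. C9 is a methylene carbon: it bears the amino group, H9 and a second hydrogen, and it is joined to C8. Where does H9 go? It passes from C9 to C6. In the same step C8-C6 breaks, and one molecule becomes two. At the saddle point, C6, C8, C9 and H9 form a ring of four atoms. What comes out? You get an enamine, whose new double bond C8-C9 has two methyl groups on C8 and the amino group and one hydrogen on C9. You also get acetaldehyde, whose C6 now bears the former H9 where it bore C8.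

Geometries from B3LYP-D3(BJ)/def2-SVP; on them electronic energies in the gas phase, barriers from the minimum at the reactant end of the path. 60.8 kcal/mol at B3LYP-D3(BJ)/def2-SVP, 65.5 kcal/mol at ωB97M-V/def2-TZVP: this step's barrier moves by +4.7 kcal/mol between the two. That move has a median of +2.7 kcal/mol in its class (309 steps computed alike) and runs from +0.1 kcal/mol to +5.4 kcal/mol in eight of ten: this step lies inside that span. For a next step of this class computed alike, add the class's median to its barrier at B3LYP-D3(BJ)/def2-SVP and allow 2.7 kcal/mol either way for the barrier at ωB97M-V/def2-TZVP: the sum lay that near in eight of ten or more of the steps counted. This step's own barriers, 60.8 kcal/mol at B3LYP-D3(BJ)/def2-SVP and 65.5 kcal/mol at ωB97M-V/def2-TZVP, differ by 4.7 kcal/mol; adding the median gives 63.5 kcal/mol and leaves 2.0 kcal/mol: within the allowance. This step is one of the 309 steps counted.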